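Two bonds change in `C(NCCCCCCCC)(=O)c1c(c2c([n:1]c1)c(ccc2)F)O.Fc1ccc(cc1)[CH2:3][Br:2]>>[CH2:3]([n+:1]1c2c(cccc2F)c(c(c1)C(=O)NCCCCCCCC)O)c1ccc(F)cc1.[Br-:2]`: N1-C3 forms and C3-Br2 breaks. N1 is the ring nitrogen of the substrate and C3 the methylene carbon of the fluorobenzyl bromide. In the product N1 carries a positive formal charge and bears C3, and Br2 stands apart as bromide. The octyl chain of the amide, the hydroxyl group and both fluorine atoms appear unchanged on the two sides. What happens here is a displacement of halide from an alkyl halide by the ring nitrogen of a pyridine-type ring. How high is the barrier of this one saddle point? What happens to the number when the kind of energy changes, and when the zero of the count changes? Gas-phase electronic energy is meant, counted from the isolated molecules, except where stated. Both geometries and energies come from a neural network potential, OrbMol v2. The step then has a barrier that comes to 22.7 kcal/mol in electronic energy above the isolated molecules. Free energy is the next kind to place. The treatment of low modes after Grimme gives each vibration an entropy between that of a harmonic oscillator and that of a free rotor, the softer the vibration the closer to the rotor, while zero-point energy and enthalpy stay harmonic. With that treatment this step has a barrier that comes to 37.9 kcal/mol in free energy (298 K, 1 atm, low modes after Grimme) above the isolated molecules. In free energy, the barrier counted from the separated molecules lies 15.2 kcal/mol higher than in electronic energy. From where is the barrier counted, given that the substrate and the fluorobenzyl bromide are two partners? Bound to each other, the two partners form a minimum of their own, and this gives a second zero. Returning to electronic energy, the step shows a barrier that comes to 33.8 kcal/mol in electronic energy above the partners' complex. The electronic barrier is 11.1 kcal/mol higher from the two partners' complex than from the separate molecules. In free energy, this second zero gives a barrier that comes to 34.6 kcal/mol in free energy above the two partners' complex. A single starting conformer stands behind the barrier. The potential approximates ωB97M-V in def2-TZVPD.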